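How far along its path does the saddle point of `CC(C)(C)OC[CH:2]=[O+:8][BH-:1](C)C>>CC(C)(C)OC[CH2:2][O:8][B:1](C)C` lie, and where does that place this step among the steps of its class?

The bond to be made is H1-C2, and the bond to be broken is B1-H1. As drawn, from left to right, this step is a hydride shift from boron to carbon in the Lewis adduct of a borane and a carbonyl compound.

Consider the reactant, `CC(C)(C)OC[CH:2]=[O+:8][BH-:1](C)C`. B1 carries four bonds: to two methyl groups, to H1 and to O8. B1 bears a formal negative charge and O8 a formal positive charge, so the molecule as a whole is neutral. O8 is joined to C2 by a double bond. Besides O8, C2 carries one hydrogen and a methylene group. That methylene group leads on to an ether oxygen, which bears a tert-butyl group, so the ether oxygen stands two bonds away from C2.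

Now consider the product, `CC(C)(C)OC[CH2:2][O:8][B:1](C)C`. B1 carries three bonds, to its two methyl groups and to O8, and neither B1 nor O8 bears a formal charge. C2 carries the former H1 and the hydrogen it already bore, so C2 is now a methylene group. A chain of two methylene groups therefore links O8 to the ether oxygen.

Read from left to right, the step moves H1 from B1 to C2. B1 and C2 are the two neighbours of O8, so H1 passes between two atoms bonded to one and the same oxygen. C2-O8 drops to a single bond in the same step. B1-O8 is drawn as a single bond on both sides. The reacting atoms are therefore H1, B1, C2 and O8. The two methyl groups stay on B1, and the methylene group stays on C2 with the tert-butyl ether beyond it. No bond within these groups appears among the changes.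

At B3LYP-D3(BJ)/def2-SVP in the gas phase: electronic energies, counted from the minimum at the reactant end of the path; a bond's progress is the share made of its change in Wiberg bond order between the path's two ends. 11.4 kcal/mol is the barrier, -46.2 kcal/mol the reaction energy. At the saddle point H1-C2 measures 1.93 Å (bond order 0.09) and B1-H1 measures 1.25 Å (bond order 0.81). On the mean the two forming and breaking bonds have come 12% of their way at the saddle point; the 85 steps of its class computed alike show a median of 10%, eight of ten between 4% and 14%: this step lies inside that span. Halved at the median of their reaction energies, -37.5 kcal/mol, these steps show a median of 12% at the saddle points of the more downhill half and of 10% in the other half: 2 points apart, the more downhill half the further along, but step by step the tie is weak (a correlation of -0.16 between reaction energy and progress; short of -0.50): in this class the two halves do not part clearly; this step is of the more downhill half. Three classes computed alike, in the order of their median reaction energies, each with that median and with the median of how far the bonds have come at its saddle points: this step's own class, 85 steps: -37.5 kcal/mol, 10%; 195 steps of the kind a rearrangement of an isocyanide to a nitrile: -19.3 kcal/mol, 61%; 383 steps of the kind an azide-tetrazole ring closure: +0.9 kcal/mol, 36%. Eight of ten or more of the steps of this step's class keep within 6 points of its median; allow for as much on a next step of the class. At the more reliable ωB97M-V/def2-TZVP the median reaction energy for the azide-tetrazole ring closure would be about -5 kcal/mol in place of +0.9 kcal/mol, so over half of the steps counted for it are downhill, not uphill.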